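`[CH:3]#[N+:4][CH2-:9].COC(=O)O[CH:6]=[CH2:1]>>COC(=O)O[C@H:6]1[CH2:9][N:4]=[CH:3][CH2:1]1`

`C[C:3]#[N+:4][CH2-:9].COC(=O)O[CH:6]=[CH2:1]>>COC(=O)O[C@H:6]1[CH2:9][N:4]=[C:3](C)[CH2:1]1`

Read from left to right, both reactions drawn here are of one class: each is a 1,3-dipolar cycloaddition of a nitrile ylide to an alkene.

In both the hydrogen member and the methyl member, the alkene partner is one and the same vinyl carbonate: C1 is a terminal methylene carbon, doubly bonded to C6, and C6 carries a hydrogen and the oxygen of a carbonate group that ends in a methoxy group. The other partner in each reaction is a nitrile ylide, a chain of three atoms, C3, N4 and C9, with a triple bond between C3 and N4, a formal positive charge on N4 and a formal negative charge on the methylene carbon C9. Two bonds form in each reaction, C3-C1 and C9-C6, and none is drawn as breaking. C1-C6 drops to a single bond, and the carbon-nitrogen triple bond of the ylide becomes a carbon-nitrogen double bond. The one change between the members lies at C3: the hydrogen member has a hydrogen there, the methyl member a methyl group. This group sits directly on a reacting atom, an end of the ylide that gains a bond to C1. Each product is a neutral five-membered cyclic imine with the ring atoms C6, C9, N4, C3 and C1; C1 and C9 are ring methylene carbons, and the carbonate group stays on C6.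

The barriers are given at B3LYP-D3(BJ)/def2-SVP, in the gas phase, all of them; a barrier means, for both members, the height above the separated molecules; two barriers that lie 1.0 kcal/mol or less apart count as too close to call; both kinds of energy are computed on one set of geometries, optimised at B3LYP-D3(BJ)/def2-SVP, with the harmonic frequencies from there; the free energies are for 298.15 K, each molecule taken as an ideal gas at 1 atm; from two separated molecules a barrier in free energy also counts the free motion that is lost when the two move as one at the saddle point, which the electronic energy leaves out.

The hydrogen member comes to a barrier of 4.8 kcal/mol in electronic energy, the methyl member to one of 3.2 kcal/mol: the two lie 1.6 kcal/mol apart, and the methyl member has the lower barrier.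

In free energy the calculation gives 18.0 kcal/mol for the hydrogen member and 16.1 kcal/mol for the methyl member, a gap of 1.9 kcal/mol with the methyl member as the lower.

Between electronic energy and free energy the two barriers move by +13.2 kcal/mol (the hydrogen member) and +12.9 kcal/mol (the methyl member); the methyl member's barrier less the hydrogen member's makes a gap of -1.6 kcal/mol before the change and of -1.9 kcal/mol after, a move of 0.3 kcal/mol.

Over 84 counted pairs, made of 96 reactions of this class, by size, the median move is 13.1 kcal/mol for a barrier and 0.3 kcal/mol for a gap, and eight gaps of ten move by 0.7 kcal/mol or less; of the 57 pairs with a called gap in electronic energy the order is the same in free energy for 55, the other way round for none and too close to call for 2; this pair is one of those counted.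

As for a further pair of this class, the gap in free energy is usually found within 0.7 kcal/mol of the gap in electronic energy; against a gap's 0.3 kcal/mol, a barrier's own median move is 13.1 kcal/mol: twice as much or more; these numbers leave aside how near the harmonic treatment comes to the truth.

The gap of this pair moves by 0.3 kcal/mol, which lies within the 0.7 kcal/mol that covers eight cases of ten; the pair's order holds: the methyl member has the lower barrier in electronic energy and in free energy.

How often such an estimate holds was counted on some computed cases of the class; for further cases it may hold less often.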